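Which molecules stand on the two sides of `CC[C:3](C)=[C:4]=O.O=[C:7]=[CH:8]Br>>CC[C@:3]1(C)[C:4](=O)[C@@H:8](Br)[C:7]1=O`, and which bonds tell them apart? At C3 of `CC[C:3](C)=[C:4]=O` sit an ethyl group and a methyl group, and C3 is doubly bonded to C4, the central ketene carbon, which carries the oxygen. At C8 of `O=[C:7]=[CH:8]Br` sit a bromine atom and a hydrogen atom, and C8 is doubly bonded to C7, the central carbon of this second ketene. As drawn, from left to right, this step is a [2+2] cycloaddition of two ketenes to a cyclobutane-1,3-dione. The left side holds these two separate molecules. The right side holds the single molecule `CC[C@:3]1(C)[C:4](=O)[C@@H:8](Br)[C:7]1=O`, whose ring has four carbon atoms and carries two ketone groups at opposite corners. Two bonds form, and both are carbon-carbon bonds between the partners. C3-C7 joins the disubstituted end of `CC[C:3](C)=[C:4]=O` to the central carbon of the bromoketene. C4-C8 joins the central carbon of `CC[C:3](C)=[C:4]=O` to the bromine-bearing carbon. C3-C4 drops to a single bond, and C8-C7 drops to a single bond. C4 and C7 each change from a carbon with two double bonds to a ketone carbon inside the ring. C3 and C8 have only single bonds on the right and are drawn there as stereocentres. Neither side carries a formal charge. Each reaction energy is the difference between the separate, relaxed molecules of the two sides: what the product side has, less what the reactant side has; throughout this class two molecules become one; the geometries, the harmonic frequencies and the energies all come from one level, B3LYP-D3(BJ)/def2-SVP in the gas phase. In electronic energy the reaction energy is -34.3 kcal/mol, with zero-point energy -31.1 kcal/mol: this step's correction comes to +3.2 kcal/mol. The correction is a change in zero-point energy, the energy that every vibration keeps even at absolute zero: two molecules end as one, so free motion has turned into further vibrations, and the product side holds more zero-point energy. Whatever the class, over 22,029 computed steps in which two molecules become one, the largest with 28 non-hydrogen atoms, the median of the corrections is +4.5 kcal/mol and four in five fall between +3.4 kcal/mol and +5.6 kcal/mol; so a step of no known class is estimated by its electronic reaction energy plus 4.5 kcal/mol, with 1.1 kcal/mol as the margin. That count is mostly of cycloadditions, though, and a whole class of any kind can lie outside its margin. Within the class, over 52 counted steps, the correction has its median at +3.4 kcal/mol; +3.2 kcal/mol to +3.7 kcal/mol holds four of five; this step's own correction lies at the lower end of that range. The class's rule gives a further step's reaction energy with zero-point energy as its electronic reaction energy plus 3.4 kcal/mol, give or take 0.3 kcal/mol, as far as that range reaches from the median; a margin here is on the correction alone, not on the reaction energy's own accuracy. The coarser rule, worked on this step, gives -29.8 kcal/mol where the calculation has -31.1 kcal/mol: 1.3 kcal/mol apart, outside the coarser rule's margin of 1.1 kcal/mol. The class's rule on this step: -34.3 kcal/mol plus 3.4 kcal/mol gives -30.9 kcal/mol, 0.2 kcal/mol from the computed -31.1 kcal/mol, inside the class's margin of 0.3 kcal/mol; on this step the class's rule is the closer of the two.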